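Which bonds have to be made and broken in `C[Si](C)(C)C[C:2]1=[CH:3][O:6][C@@H:7]1C>>C[Si](C)(C)C/[C:2](=[CH:7]\C)[CH:3]=[O:6]`? The step drawn here, read from left to right, is a four-electron ring opening of a 2H-oxete.

What does the reactant contain? It has a four-membered ring of three carbons and one oxygen, with the atoms C2, C3, O6 and C7 in that order around it. C2 and C3 share the double bond of the ring. O6 links C3 to C7, and a single bond joins C7 to C2.

What sits on these atoms? C2 carries a trimethylsilylmethyl group: a methylene carbon that links the ring to a silicon atom bearing three methyl groups. C3 bears one hydrogen. C7 bears one hydrogen and a methyl group, and it is the stereocentre of the molecule. O6 has its two ring bonds and nothing else.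

Which bond is lost? O6-C7 breaks, and this cut opens the ring. No pair of atoms that stands apart in the reactant becomes bonded in the product.

Which bonds change their order? O6-C3 rises to a double bond. C2-C7 rises to a double bond. C3-C2 drops to a single bond. The bonds within the trimethylsilylmethyl group and the methyl group stay as drawn on both sides.

What is new in the product? It is an open-chain unsaturated aldehyde. C3 is now the carbonyl carbon, with O6 as its oxygen and its one hydrogen retained. C7 is now an alkene carbon and the stereocentre is gone. As drawn, its methyl group stands trans to C3 across C2-C7.

Counted from the reactant at its lowest located minimum: electronic energies, gas phase, geometries from B3LYP-D3(BJ)/def2-SVP throughout. Between M06-2X/def2-TZVP and ωB97M-V/def2-TZVP this step's barrier moves by -2.5 kcal/mol: from 30.5 kcal/mol to 28.0 kcal/mol. In its class, 206 steps computed alike, the same change comes to -2.7 kcal/mol in the median and to between -3.1 kcal/mol and -2.3 kcal/mol in eight of ten: this step lies inside that span. For a next step of this class computed alike: add the class's median to the barrier at M06-2X/def2-TZVP and allow for 0.4 kcal/mol: so near the sum came to the barrier at ωB97M-V/def2-TZVP in eight of ten or more of these steps. Tried on this step: 27.8 kcal/mol expected, 28.0 kcal/mol found at ωB97M-V/def2-TZVP: off by 0.2 kcal/mol, inside the allowance.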